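`CC(C)C[C:3](c1c(C(C)C)nn2ccccc12)=[O:2].[RuH:1]<-1<-2<-3<-4<-5<-6(<-[c]7([cH]5[c]4(C)[cH]3[c]2(C)[cH]17)C)[N](S(C)(=O)=O)CC[NH2:5]6`

The organic partner is a ketone whose carbonyl carbon C3 is bonded to O2, to an isobutyl group and to a fused pyrazolopyridine ring bearing an isopropyl group, and it is held with a ruthenium hydride complex: `CC(C)C[C:3](c1c(C(C)C)nn2ccccc12)=[O:2].[RuH:1]<-1<-2<-3<-4<-5<-6(<-[c]7([cH]5[c]4(C)[cH]3[c]2(C)[cH]17)C)[N](S(C)(=O)=O)CC[NH2:5]6>>CC(C)C[C@H:3](c1c(C(C)C)nn2ccccc12)[OH:2].[Ru:1]<-1<-2<-3<-4<-56([N](S(=O)(C)=O)CC[NH:5]6)<-[c]6([cH]5[c]4(C)[cH]3[c]1([cH]26)C)C`. The two molecules lie together as one complex at the start and at the end. Arrows in the drawing mark ligand atoms that lend electrons to the metal, and arrows from neighbouring carbons stand for one side-on hold. At the start Ru1 bears mesitylene and a mesylated ethylenediamine. Ru1 also holds H1, and N5 of that diamine holds H5. As drawn, the step is a transfer of two hydrogens, one from ruthenium and one from nitrogen, to a carbonyl group. By the drawing, C3-H1 and O2-H5 form while Ru1-H1 and N5-H5 break. This is one step of the cycle, from a complex treated as formed. In the arrangement computed, the aromatic ring on C3 faces the ring ligand of Ru1. The energies and geometries were obtained with a neural network potential, OrbMol v2. No bond lengths are given for the start and the end, as too few were checked.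

The forecaster was given the drawing, the kind of step, the method and a note on the starting form, but no number. The forecaster reasoned that the sulfonyl group on the amido nitrogen drew density from the metal, weakening H1 as a hydride donor while making H5 more acidic, so that O2 was held by a hydrogen bond in the starting complex and no cost of assembly entered the barrier. It judged C3 a poor acceptor, its carbonyl being conjugated with the electron-rich fused ring, and it expected the isopropyl group to twist that ring and the isobutyl arm to add bulk, with an attractive contact to the mesitylene offsetting part of this strain. It expected a concerted but asynchronous step, with the hydride running ahead of the proton, and it placed the barrier mainly in the cost of moving H1 onto that acceptor. It expected the saddle point to be somewhat late for the hydride, with Ru1-H1 stretched only modestly past its usual length. It reasoned that the end, an unsaturated amido complex without the metal-hydride bond or the carbonyl conjugation but probably with a hydrogen bond from the new hydroxyl to the amido nitrogen, lay mildly uphill.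

Turning to the calculation, the geometry comes first. C3-H1 is 1.23 Å at the saddle point, and the guess for C3-H1 in the transition state, 1.50 Å, proved 0.27 Å too long. Ru1-H1 stands at 1.94 Å in the transition state, and the guess for Ru1-H1 at the saddle point, 1.72 Å, lay 0.22 Å too short. N5-H5 is 1.16 Å at the saddle point, and O2-H5 is 1.34 Å in the transition state. The hydride still bridges metal and carbon at the saddle point, nearer to carbon, while the proton is on the move. At the transition state the angle Ru1-H1-C3 comes to 153°, and at the saddle point the angle N5-H5-O2 comes to 169°. At the transition state O2-C3 comes to 1.33 Å, and Ru1-N5 is 2.09 Å at the transition state. A stop on the way, at an ion pair in which only the hydride has moved, is not ruled out by this method, and it would mean a second saddle point.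

OrbMol v2 was fitted to ωB97M-V/def2-TZVPD, and a small network taught at this level on like steps corrected its electronic energies. Zero-point energy is not part of the electronic energies, and a hydrogen moves in this step. Numbers mean gas-phase electronic energy, counted from the starting minimum. This step has a 23.8 kcal/mol barrier. The barrier starts from a single arrangement and conformer of the partners, and a lower one may exist. On the barrier the forecaster gave 11.0 kcal/mol, which is 12.8 kcal/mol too low. The end lies 12.6 kcal/mol above the start, which leaves a return barrier of 11.2 kcal/mol. On the end minus the start the forecaster offered 4.0 kcal/mol, which is 8.6 kcal/mol too low.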